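The problem as it is set: `N[C:5](N)(/[N:1]=[CH:9]\N)[NH2:6]>>N[C:5](N)=[N:1][CH:9](N)[NH2:6]`. How high is the barrier of this step, and where does its transition state stand between the two sides? The convention comes as a sentence of its own: what follows is electronic energy at B3LYP-D3/TZVP in the gas phase wherever nothing else is named, with each barrier counted from the reactant as the data set optimised it on its own. Bond orders and charges are ours, at B3LYP-D3(BJ)/def2-SVP on the geometries of the RGD1 data set; the energies are that set's own, at B3LYP-D3/TZVP; the set assigned the saddle point to this reaction with a trained classifier, and it reports no path followed from it at a DFT level. The data set lists this step in the opposite direction: the side told here as the reactant is the one that it lists as the product, and the barrier told here is counted from the data set's own energies of the saddle point and of that side.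

What has to be known at the start is which bonds change, and that can be read off the drawn structures. In the reactant `N/[CH:9]=[N:1]\[C:5](N)(N)[NH2:6]` the carbon C5 bears three amino groups and the nitrogen N1. N1 is doubly bonded to C9, which carries one hydrogen and one amino group. In the product `N[C:5](N)=[N:1][CH:9](N)[NH2:6]` the amino nitrogen N6 sits on C9. Between the two pictures C5-N6 breaks and C9-N6 forms. C5-N1 rises to a double bond, and C9-N1 drops to a single bond. The atoms C5, N1, C9 and N6 make up a ring of four atoms at the saddle point, so the amino group has exchanged one carbon for the other across N1.

What would one say from the structures alone? The forecaster pictured N6 bridging the two carbons in a badly bent four-membered ring. The forecaster reasoned that the loss of an amino group from C5 should be easy, since the two remaining amino groups and N1 were thought to support the emerging double bond. It thought that C9 would welcome attack by N6. The forecaster argued that the product should be the more comfortable arrangement of the nitrogens, so it expected energy to be released and an early saddle point. It expected a moderately stretched breaking bond, and it expected the forming bond to be long there. Weighing the bent ring against this push and pull, the forecaster expected a barrier that the helpful groups would keep down.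

How high is the climb, then? The calculation gives a barrier of 52.4 kcal/mol in electronic energy at B3LYP-D3/TZVP in the gas phase (above the reactant as the data set optimised it on its own). On the barrier: the blind forecast of 28.0 kcal/mol for the barrier in electronic energy at B3LYP-D3/TZVP in the gas phase (above the reactant as the data set optimised it on its own) lies 24.4 kcal/mol under the calculated value.

Which side is the better one in energy? The calculation gives a -6.6 kcal/mol reaction energy in electronic energy at B3LYP-D3/TZVP in the gas phase (between the molecules of the two sides, each as the data set optimised it on its own). For the way back it gives a reverse barrier of 59.1 kcal/mol in electronic energy at B3LYP-D3/TZVP in the gas phase (above the product as the data set optimised it on its own).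

How long are the two changing bonds of N6 at the saddle point? The calculated geometry has 1.68 Å for C5-N6 and 1.70 Å for C9-N6 at the transition state. On the breaking bond: the forecast of 1.90 Å for C5-N6 is 0.22 Å longer than the calculated value. On the forming bond: the forecast of 2.02 Å for C9-N6 is 0.32 Å longer than the calculated value.

Lengths alone do not tell how much bonding is there, so a second yardstick has to be named: charges are IAO charges and bond orders are Wiberg bond orders in the IAO basis, at B3LYP-D3(BJ)/def2-SVP on the data set's geometries. N6 shows a C5-N6 bond order of 0.68 at the transition state and a C9-N6 bond order of 0.67. The other two ring bonds show a C5-N1 bond order of 1.11 and a C9-N1 bond order of 1.18.

How far has each bond of N6 changed in this one picture? As shares of the change: C5-N6 has made 31% of its change in bond order, and C9-N6 has made 65% of its change in bond order. On the two compared: C9-N6 is further along than C5-N6 at the transition state. On their average: the two forming and breaking bonds have made 48% of their change in bond order on average at the transition state.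

Where does the charge sit in the ring? The two carbons carry a charge of 0.44 e on C5 and a charge of 0.24 e on C9, and the bridging nitrogen carries a charge of -0.41 e on N6.

What remains is the position asked for in the problem: the saddle point is central.

Answer: a barrier of 52.4 kcal/mol in electronic energy at B3LYP-D3/TZVP in the gas phase (above the reactant as the data set optimised it on its own); a central transition state.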